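A: The forecaster saw the structures, the bonds that change, the level and the medium. It saw no number of the calculation. The step as drawn is `C/[N:9]=[CH:4]/[CH:3]=[C:7](/C)[CH3:1]>>C[NH:9]/[CH:4]=[CH:3]\[C:7](C)=[CH2:1]`.

B: What can anyone read off that drawing?

A: N9 carries a methyl group and is double-bonded to C4. C4 is joined to C3, and C3 is double-bonded to C7, which carries C1 and a second methyl group. H1 sits on C1.

B: And which bonds have to change?

A: H1-C1 breaks and H1-N9 forms. In the drawing, C1-C7 rises to a double bond and C3-C4 rises to a double bond, while C7-C3 drops to a single bond and C4-N9 drops to a single bond.

A: The step drawn here, read from left to right, is a [1,5] sigmatropic shift of hydrogen from a methyl group, cis to the imine carbon and facing the lone pair of nitrogen, to the nitrogen of a 1-azadiene, giving a dienamine.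

B: What did the forecaster make of the two ends of that step?

A: The forecaster reasoned that the imine would lie below the dienamine, so it expected the step to cost energy. The forecaster concluded that the transition state would be late, with the hydrogen closer to N9 than to C1.

B: And its view of the barrier?

A: The forecaster reasoned that the lone pair of N9 should help accept the hydrogen and lower the barrier a little. The forecaster argued that a hydrogen moving through a constrained cycle should still pay for partial bond breaking. The forecaster guessed one value for the barrier and one for each of the two bonds to H1, with H1-C1 stretched but still substantial.

B: Now the calculation. What frames its energies?

A: For everything that comes: the level is ωB97X-D/def2-SVP//B3LYP-D3(BJ)/def2-SVP in the gas phase, the energies are given in electronic energy with zero-point energy and a barrier is counted from the reactant at its lowest located minimum, unless something else is named. The calculation separates the two ends of the step by a reaction energy of 4.1 kcal/mol in electronic energy with zero-point energy between the reactant and the product, each at its lowest located minimum at ωB97X-D/def2-SVP//B3LYP-D3(BJ)/def2-SVP in the gas phase.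

B: How high is the saddle point between them?

A: The computed path has a barrier that comes to 24.5 kcal/mol in electronic energy with zero-point energy above the reactant at its lowest located minimum at ωB97X-D/def2-SVP//B3LYP-D3(BJ)/def2-SVP in the gas phase. The blind forecast of 40.0 kcal/mol for the barrier in electronic energy with zero-point energy above the reactant at its lowest located minimum at ωB97X-D/def2-SVP//B3LYP-D3(BJ)/def2-SVP in the gas phase turned out 15.5 kcal/mol too high.

B: Is there anything on the way up to that point?

A: The path runs in one stage.

B: Then the geometry of the saddle point. Take the bond that breaks.

A: It starts as H1-C1 at 1.10 Å at the reactant end of the path and reaches H1-C1 at 1.41 Å at the transition state. The forecast of 1.42 Å for H1-C1 turned out 0.01 Å too long, which counts as a hit.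

B: And the bond that forms?

A: It ends as H1-N9 at 1.02 Å at the product end of the path, and the saddle point has H1-N9 at 1.31 Å at the transition state. The forecast of 1.32 Å for H1-N9 turned out 0.01 Å too long, which counts as a hit.

B: Where does the charge sit on the atoms at the two ends of the moving hydrogen?

A: The charges are IAO charges and the bond orders are of Wiberg's kind, in the IAO basis, at B3LYP-D3(BJ)/def2-SVP. The calculation sets H1 with a charge of 0.16 e at the reactant end of the path beside H1 with a charge of 0.21 e at the transition state. For the carbon it leaves, the pair is C1 with a charge of -0.39 e at the reactant end of the path and C1 with a charge of -0.47 e at the transition state. For the nitrogen that receives it, the pair is N9 with a charge of -0.28 e at the reactant end of the path and N9 with a charge of -0.27 e at the transition state.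

B: What does the chain between those two atoms look like at the saddle point?

A: The optimised structure has C1-C7 with a bond order of 1.32 and C3-C4 with a bond order of 1.34. Beside them stand C7-C3 with a bond order of 1.45 and C4-N9 with a bond order of 1.54.

B: And how far have the two bonds to the hydrogen come?

A: Their orders are H1-N9 with a bond order of 0.46 and H1-C1 with a bond order of 0.43. H1-N9 has made 51% of its change in bond order, and H1-C1 has made 55% of its change in bond order. The two forming and breaking bonds have made 53% of their change in bond order on average. H1-C1 and H1-N9 are about equally far along at the transition state, with a synchronicity of 0.97 at the transition state. The blind forecast that the transition state would be late does not hold: this is a central transition state.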